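The question is which bonds change in the step `O=C[C@H:4]1[CH2:2][CH:7]=[N:8]1>>O=C/[CH:4]=[N:8]\[CH:7]=[CH2:2]`, how far they have come at the transition state, and what the step costs in energy.

The reactant is a four-membered ring carrying a formyl group. That group sits on C4, which is bonded to N8 and to the methylene carbon C2. C7 bears one hydrogen, is bonded to C2 and is double-bonded to N8. As drawn, from left to right, this step is a four-electron ring opening of a 1-azetine.

Setting the two sides against each other gives four changes, all at bonds of the ring: C2-C4 breaks, C2-C7 rises to a double bond, N8-C4 rises to a double bond, and C7-N8 drops to a single bond. The formyl group is carried along unchanged as drawn. Two questions are open. How far has the breaking bond stretched at the saddle point, and what has happened by then to the three bonds that change order?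

The bond orders are of Wiberg's kind, in the IAO basis and the charges are IAO charges, at B3LYP-D3(BJ)/def2-SVP. The calculation starts from C2-C4 measuring 1.57 Å at the reactant end of the path and arrives at C2-C4 measuring 2.10 Å at the transition state. The optimised structure there has a bond order of 0.54 for C2-C4, and C2-C4 has covered 48% of the way to its product bond order. In the same structure the other three bonds carry a bond order of 1.29 for C2-C7, a bond order of 1.30 for N8-C4 and a bond order of 1.63 for C7-N8.

Does either carbon of the breaking bond take up charge? The methylene end appears as C2 with a charge of -0.28 e at the reactant end of the path and C2 with a charge of -0.30 e at the transition state. The carbon bearing the formyl group appears as C4 with a charge of -0.04 e at the reactant end of the path and C4 with a charge of 0.01 e at the transition state.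

Where does this structure lie between the two ends of the path? The saddle point is central, and the path runs in one stage.

What remains is the energy. Energies are given in electronic energy at ωB97M-V/def2-TZVP//B3LYP-D3(BJ)/def2-SVP in the gas phase, unless something else is named, and a barrier is counted from the minimum at the reactant end of the path. Crossing the saddle point takes a barrier in electronic energy above the minimum at the reactant end of the path at ωB97M-V/def2-TZVP//B3LYP-D3(BJ)/def2-SVP in the gas phase that comes to 29.1 kcal/mol. The path closes at the open chain `C=C/N=C\C=O`, with a reaction energy in electronic energy between the minima at the two ends of the path at ωB97M-V/def2-TZVP//B3LYP-D3(BJ)/def2-SVP in the gas phase that comes to -1.3 kcal/mol.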